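One bond must form and one must break in the reaction `C[O:2][C:8][CH2:9]C1OCCO1>>C[O:2]/[CH:8]=[CH:9]/C1OCCO1`: H9-C8 forms and H9-C9 breaks. Read from left to right, the drawing moves one hydrogen atom, H9, from C9 to the neighbouring carbon C8. In the reactant `C[O:2][C:8][CH2:9]C1OCCO1`, C8 has two bonds, one to the methoxy oxygen O2 and one to C9, and it carries no hydrogen. A neutral carbon with two bonds makes this structure a carbene, with the oxygen attached directly to the carbene centre. C9 is a methylene carbon: it bears H9 and a second hydrogen, and it is joined to the carbon of the five-membered dioxolane ring that stands between the two ring oxygens. Making H9-C8 brings C8 to three neighbours. Breaking H9-C9 leaves C9 with its second hydrogen, the ring carbon and C8. Each of the two carbons then has one valence left over, and these two pair up: C9-C8 rises to a double bond. The product `C[O:2]/[CH:8]=[CH:9]/C1OCCO1` is an enol ether, drawn with O2 and the dioxolane ring on opposite sides of that double bond. O2-C8 is drawn as a single bond on both sides of the arrow. Reactant and product are isomers, and one bond to hydrogen is exchanged for another. The question is how high the saddle point between them lies.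

Each number in a solvent rests on single points at the gas-phase geometries, in electronic energy at B3LYP-D3(BJ)/def2-SVP, and is set against the gas phase; the barrier is counted from the minimum at the reactant end of the path; up to 0.5 kcal/mol counts as about the same. In the calculation, the passage of H9 from C9 to C8 has a barrier of 22.1 kcal/mol in the gas phase. With the conductor-like model, acetonitrile raises the barrier by 0.3 kcal/mol; toluene raises it by 0.2 kcal/mol: both count as about the same as in the gas phase. The methyl group on O2 and the dioxolane ring are drawn unchanged on both sides of the arrow. With SMD, acetonitrile leaves the barrier unchanged to the tenth of a kcal/mol; toluene lowers it by 0.2 kcal/mol: both count as about the same as in the gas phase. For each solvent the two continuum models, the conductor-like one and SMD, give barriers within 0.5 kcal/mol of each other. Charges are IAO charges. The named atoms are the methoxy oxygen O2, the carbene carbon C8, the methylene carbon C9 and the moving hydrogen H9; H9-C8 forms, H9-C9 breaks and C9-C8 rises to a double bond. At the transition state the named atoms bear 0.18 e more charge, signs aside, than at the reactant end of the path. Of every 100 steps computed alike whose named atoms bear over 0.10 e more charge, signs aside, at the transition state, acetonitrile in the conductor-like model lowers the barrier in 62, leaves it about the same in 21 and raises it in 17: this step is one of the 21 with about the same barrier; in SMD acetonitrile leaves this step's barrier about the same.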